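How high is the barrier of the step `[CH3:1][OH:8].CC(C)(C1OCCO1)[CH:4]=[O:7]>>[CH2:1]=[O:8].CC(C)(C1OCCO1)[CH2:4][OH:7]`, and how far have its bonds come at the transition state?

At first sight the forecaster reasoned that no metal and no base would be there to polarize the two oxygens. The step drawn here, read from left to right, is an uncatalysed transfer of two hydrogens from an alcohol to a carbonyl group. Partner A is `[CH3:1][OH:8]`, which bears C1, O8, H8 and H1, and partner B is `CC(C)([CH:4]=[O:7])C1OCCO1`, which bears C4 and O7. C4 is the aldehyde carbon. It is joined to a quaternary carbon that bears two methyl groups and a five-membered dioxolane ring. H1 must pass from C1 to C4, and H8 must pass from O8 to O7. C1-O8 rises to a double bond, and C4-O7 drops to a single bond.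

The forecaster pictured the two hydrogens crossing in one coupled motion through a cyclic arrangement. The forecaster judged that H1 would have to leave a neutral carbon for a neutral carbonyl carbon. It reasoned that this transfer would be intrinsically costly. The forecaster argued that O8-H8 would have to stretch substantially before O8 could push H1 out. The barrier should stand above what a simple proton transfer would need. The forecaster expected the quaternary carbon beside C4 to obstruct the approach of partner A. That obstruction should add slightly to the barrier. The forecaster assumed that the dioxolane oxygens would stay too far away to touch the moving hydrogens. The exchange itself should be mildly uphill. The forecaster reasoned that the carbonyl made at C1 would be the least stabilised kind. It reasoned that the gain at C4 would not make up for this. A mildly uphill step with a costly climb should place the transition state near the middle of the path. The forecaster pictured H8 nearly midway between O8 and O7. It expected H1 to stay somewhat nearer C1 than C4.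

The energies come first, and for them unless something else is named, barriers are counted from the complex of the two partners and given in electronic energy, in the gas phase, at ωB97X-D/def2-TZVP//B3LYP-D3(BJ)/def2-SVP. The step as drawn carries a 5.9 kcal/mol reaction energy at ωB97X-D/def2-TZVP//B3LYP-D3(BJ)/def2-SVP in the gas phase, in electronic energy, between the minima at the two ends of the path. The path runs in one stage. Bringing the partners into their saddle-point shapes has a price, and the electronic distortion energy of partner B at B3LYP-D3(BJ)/def2-SVP in the gas phase, 16.8 kcal/mol, is smaller than that of partner A, 46.7 kcal/mol. The 46.7 kcal/mol of electronic energy to distort partner A, the 16.8 kcal/mol of electronic energy to distort partner B and the electronic interaction energy of -43.8 kcal/mol between them add up to the barrier of 19.7 kcal/mol in electronic energy above the separated molecules at B3LYP-D3(BJ)/def2-SVP in the gas phase. For the question as posed, the answer is a barrier of 35.8 kcal/mol at ωB97X-D/def2-TZVP//B3LYP-D3(BJ)/def2-SVP in the gas phase, in electronic energy, above the complex of the two partners. The blind forecast of 41.0 kcal/mol for the barrier in electronic energy above the complex of the two partners at ωB97X-D/def2-TZVP//B3LYP-D3(BJ)/def2-SVP in the gas phase was 5.2 kcal/mol too high.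

Next comes the geometry of the saddle point. On the carbon side, the path opens with an H1-C1 distance of 1.11 Å at the reactant end of the path, and the saddle point has an H1-C1 distance of 1.35 Å at the transition state. At the receiving carbon, the optimised structure has an H1-C4 distance of 1.34 Å. The forecast of 1.35 Å for H1-C4 was 0.01 Å too long, which counts as a hit. The path closes here with an H1-C4 distance of 1.11 Å at the product end of the path. The oxygen side opens with an O8-H8 distance of 0.97 Å at the reactant end of the path, and the saddle point has an O8-H8 distance of 1.18 Å at the transition state. At the receiving oxygen, the geometry shows an H8-O7 distance of 1.20 Å. The forecast of 1.20 Å for H8-O7 was exactly right, which counts as a hit. This contact ends the path with an H8-O7 distance of 0.97 Å at the product end of the path.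

The electrons come next. By bond order is meant the Wiberg bond order in the IAO basis, by charge the IAO charge, at B3LYP-D3(BJ)/def2-SVP. Partner A has the HOMO of partner A at -7.3 eV at B3LYP-D3(BJ)/def2-SVP and the LUMO of partner A at 1.4 eV at B3LYP-D3(BJ)/def2-SVP. Partner B has the HOMO of partner B at -6.8 eV at B3LYP-D3(BJ)/def2-SVP and the LUMO of partner B at -0.7 eV at B3LYP-D3(BJ)/def2-SVP. Of the two orbital pairings, the gap from the HOMO of partner B to the LUMO of partner A at B3LYP-D3(BJ)/def2-SVP, 8.2 eV, is larger than the gap from the HOMO of partner A to the LUMO of partner B at B3LYP-D3(BJ)/def2-SVP, 6.5 eV. Across the pair at the saddle point, partner A has given up 0.21 e of charge at the transition state, and partner B has taken up 0.21 e of charge at the transition state. Within the carbonyl group of partner B, the carbon carries 0.29 e on C4 at the reactant end of the path and then 0.14 e on C4 at the transition state. Its oxygen carries -0.37 e on O7 at the reactant end of the path and then -0.48 e on O7 at the transition state.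

Turning to the bonds themselves, the bond order of H1-C4 at the transition state, 0.47, and that of H8-O7, 0.43, are about the same. For the pair that breaks, the bond order of H1-C1 at the transition state, 0.46, and that of O8-H8, 0.44, are about the same. The two carbon-oxygen bonds show a C1-O8 bond order of 1.34 at the transition state and a C4-O7 bond order of 1.31. On average the four forming and breaking bonds stand at 50% of their change in bond order, and the structure has a synchronicity of 0.99 at the transition state. The blind forecast that the transition state would be central holds: the transition state is central.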